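What has to be known at the outset is the drawn step: `CC/[C:9](C)=[S+:3]/[O-:8].CC(=O)[C:5]#[CH:1]>>CC[C@@:9]1(C)[S:3][O:8][C:5](C(C)=O)=[CH:1]1`. The forecaster thought the substituents would decide how the two new bonds form. It reasoned that the methyl ketone on C5 would pull electron density out of the triple bond and make the terminal carbon C1 the electrophilic site. C9 with its two alkyl groups should be the nucleophilic end, and O8 should be the less donating end. The attack of C9 on C1 should therefore run ahead, and the contact between O8 and C5 should stay clearly longer at the saddle point. On the height of the barrier, the forecaster reasoned that a dialkyl sulfine and an electron-poor alkyne would make a favourable match of polarity. Bending the linear triple bond should cost energy, and creating a quaternary carbon at C9 should cost some as well. The forecaster judged the barrier by setting these costs against that match. It pictured long bonds, a partly organised ring and an already bent sulfine, and it concluded that the transition state would be central.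

As drawn, from left to right, this step is a 1,3-dipolar cycloaddition of a sulfine (a thiocarbonyl oxide) to an alkyne.

Partner A is `CC/[C:9](C)=[S+:3]/[O-:8]`, which bears S3, O8 and C9, and partner B is `[CH:1]#[C:5]C(C)=O`, which bears C1 and C5. As drawn, two bonds form, C9-C1 and O8-C5, and they close a ring of five atoms: C9, S3, O8, C5 and C1. C9-S3 drops to a single bond, and C1-C5 drops from a triple to a double bond. C5 carries the methyl ketone, C1 carries a hydrogen, and C9 carries a methyl and an ethyl group.

Which pairing of frontier orbitals lies closer? The gap from the HOMO of partner B to the LUMO of partner A at B3LYP-D3(BJ)/def2-SVP, 5.7 eV, is larger than the gap from the HOMO of partner A to the LUMO of partner B at B3LYP-D3(BJ)/def2-SVP, 4.5 eV.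

What does the saddle point look like? The optimised structure carries a single imaginary frequency of 396i cm-1. In that motion, C9-C1 makes up 77% of the stretching of the two forming bonds in the imaginary mode, and O8-C5 makes up 23% of the stretching of the two forming bonds in the imaginary mode. How far apart are the two carbon atoms of the new carbon-carbon bond? The calculated geometry has a C9-C1 distance of 2.07 Å at the transition state. The forecast of 2.20 Å for C9-C1 was 0.13 Å too long, which counts as a hit. The other new bond is the next thing to ask about. The same structure has an O8-C5 distance of 2.37 Å. The forecast of 2.60 Å for O8-C5 was 0.23 Å too long. For scale, the ring at the end of the path has a C9-C1 distance of 1.51 Å at the product end of the path and an O8-C5 distance of 1.36 Å.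

A distance alone is one measure, and a second one is needed beside it. The charges are IAO charges and the bond orders are of Wiberg's kind, in the IAO basis, at B3LYP-D3(BJ)/def2-SVP. What bonding is present at the saddle point? The new bonds show a C9-C1 bond order of 0.41 at the transition state and an O8-C5 bond order of 0.21. The bonds of the old skeleton show a C9-S3 bond order of 1.24, a C1-C5 bond order of 2.43 and an S3-O8 bond order of 1.18. Has charge moved on the atoms of the new bonds? The oxygen has -0.82 e on O8 at the reactant end of the path and -0.72 e on O8 at the transition state. The terminal alkyne carbon has -0.17 e on C1 at the reactant end of the path and -0.22 e on C1 at the transition state.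

How far along the path does this structure stand? C9-C1 has made 41% of its change in bond order, and O8-C5 has made 20% of its change in bond order. The two forming bonds have made 30% of their change in bond order on average. The blind forecast that the transition state would be central does not hold: the saddle point is early. What of the course of the path? Along the path the bonds change in one stage. Along the path O8-C5 lags behind C9-C1, with a synchronicity of 0.65 at the transition state.

Energy is the last thing to be settled. Barriers are counted from the separated molecules; unless something else is named they are given in electronic energy, in the gas phase, at ωB97M-V/def2-TZVP//B3LYP-D3(BJ)/def2-SVP. How much does the whole step release? The calculation arrives at a reaction energy in electronic energy between the separate, relaxed molecules of the two sides at ωB97M-V/def2-TZVP//B3LYP-D3(BJ)/def2-SVP in the gas phase that comes to -52.7 kcal/mol. And how high is the climb to the saddle point? The computed answer is a barrier in electronic energy above the separated molecules at ωB97M-V/def2-TZVP//B3LYP-D3(BJ)/def2-SVP in the gas phase that comes to 20.0 kcal/mol. The blind forecast of 15.0 kcal/mol for the barrier in electronic energy above the separated molecules at ωB97M-V/def2-TZVP//B3LYP-D3(BJ)/def2-SVP in the gas phase was 5.0 kcal/mol too low.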